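Let us start with what the forecaster has on the board: the drawing and the list of bonds that change. It has no energy, no length and no bond order from any calculation. We write the reaction up on the board: `O=[C:7]([N:1]=[N+:9]=[N-:6])[c:8]1cccc(Oc2ccccc2)c1>>[N:6]#[N:9].O=[C:7]=[N:1][c:8]1cccc(Oc2ccccc2)c1`. As drawn, from left to right, this step is a Curtius rearrangement.

We read the left side slowly. C7 carries the carbonyl oxygen, the ring carbon C8 and the nitrogen chain N1, N9, N6. A phenoxy group stands on the ring, meta to C8. On the right, N9 and N6 have gone off as `[N:6]#[N:9]`, and what stays behind is `O=[C:7]=[N:1][c:8]1cccc(Oc2ccccc2)c1`. So C8-C7 breaks, N1-N9 breaks and C8-N1 forms, while C7-N1 rises to a double bond and N9-N6 to a triple bond. N1 starts out bonded to C7 and N9 and ends up bonded to C7 and C8. C7 finishes with only its oxygen and N1. No bond of either ring and neither bond of the ether oxygen stands on the list of changes.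

The forecaster reasoned that the aryl group on C7 would be a good migrating group. It thought the phenoxy group too remote from C8 to change the barrier by more than a slight amount. From these structures it concluded that the barrier should stay close to that of the parent azide without the phenoxy group. The forecaster expected N1-N9 to stretch clearly from its drawn double bond and to remain a partial bond at the saddle point because the departing nitrogen molecule should still polarise N1. The forecaster pictured C8-N1 as still long at that point, with the aryl ring bridging partway between C7 and N1. The forecaster judged the breaking and forming bonds to be about equally advanced and the energy release to be moderate, and it concluded that the transition state would be central.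

Now we turn to the calculation, and we begin with the energies. Energies are given in electronic energy at ωB97M-V/def2-TZVP//B3LYP-D3(BJ)/def2-SVP in the gas phase, unless something else is named, and a barrier is counted from the minimum at the reactant end of the path. For the step from end to end we have a reaction energy in electronic energy between the minima at the two ends of the path at ωB97M-V/def2-TZVP//B3LYP-D3(BJ)/def2-SVP in the gas phase that comes to -55.7 kcal/mol. Next we ask what the surroundings do to the climb. Going from the gas phase to a conductor-like polarizable continuum model of acetonitrile at B3LYP-D3(BJ)/def2-SVP, in electronic energy, lowers the barrier, counted from the reactant at its lowest located minimum, by 2.1 kcal/mol. And going from the gas phase to a conductor-like polarizable continuum model of toluene at B3LYP-D3(BJ)/def2-SVP, in electronic energy, lowers the barrier, counted from the reactant at its lowest located minimum, by 1.2 kcal/mol. Now for the height of the climb itself. With the saddle point and the minima on both sides kept as optimised at B3LYP-D3(BJ)/def2-SVP, the barrier in electronic energy above the minimum at the reactant end of the path in the gas phase comes to 40.8 kcal/mol at B3LYP-D3(BJ)/def2-SVP, 35.7 kcal/mol at M06-2X/def2-TZVP, 35.6 kcal/mol at ωB97X-D/6-311+G(d,p), 43.2 kcal/mol at ωB97X-D/def2-SVP and 31.7 kcal/mol at ωB97M-V/def2-TZVP. The blind forecast of 28.0 kcal/mol for the barrier in electronic energy above the minimum at the reactant end of the path at ωB97M-V/def2-TZVP//B3LYP-D3(BJ)/def2-SVP in the gas phase came out 3.7 kcal/mol too low.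

Energies aside, we go to the geometry, and we take the bond to the leaving nitrogen as our starting point. The optimised structures have N1-N9 measuring 1.24 Å at the reactant end of the path, and then N1-N9 measuring 1.77 Å at the transition state. The forecast of 1.75 Å for N1-N9 came out 0.02 Å too short, which counts as a hit. The bond being made comes next, and the calculation sets C8-N1 measuring 1.39 Å at the product end of the path beside C8-N1 measuring 2.12 Å at the transition state. The forecast of 2.10 Å for C8-N1 came out 0.02 Å too short, which counts as a hit. The third bond on our list is the one that ties the ring to the carbonyl carbon, with C8-C7 measuring 1.49 Å at the reactant end of the path, and then C8-C7 measuring 1.56 Å at the transition state.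

One more convention before we read the whole structure: bond orders are Wiberg bond orders in the IAO basis and charges are IAO charges, at B3LYP-D3(BJ)/def2-SVP. On the atom that goes off with N6 the calculation has 0.36 e on N9 at the reactant end of the path, and then 0.15 e on N9 at the transition state. The carbonyl carbon carries 0.43 e on C7 at the reactant end of the path, and then 0.41 e on C7 at the transition state. Among the bonds that form or break we read C8-N1 with a bond order of 0.18, C8-C7 with a bond order of 0.80 and N1-N9 with a bond order of 0.51. The remaining pair shows C7-N1 with a bond order of 1.41 and N9-N6 with a bond order of 2.85.

Expressed as distance travelled, N1-N9 has covered 65% of the way to its product bond order. For the other two, C8-C7 has covered 22% of the way to its product bond order, and C8-N1 has covered 16% of the way to its product bond order. So the breaking and forming bonds are less evenly advanced than the forecaster guessed, with N1-N9 ahead of C8-N1. Along the path the bonds change in one stage. Along the path N1-N9 changes before C8-N1, and along the path N1-N9 changes before C8-C7. On average the three forming and breaking bonds stand at 34% of their change in bond order at the transition state. The blind forecast that the transition state would be central does not hold: the transition state is early.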